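Student: how high is the barrier when the three-membered ring of `C#CC[C@]1(C)CN1` opens onto its own alkyne, and what does the saddle point look like?

The forecaster thought at once of a migration of the methylene carbon. Let me set the atoms out, and then retell that reasoning before we come to any number. With labels the step reads `C[C@:4]1(C[C:3]#[CH:6])[NH:8][CH2:9]1>>C[C+:4]1C[C-:3]=[CH:6][CH2:9][NH:8]1`. In the reactant C4, N8 and C9 make up a ring of three atoms. C4 also bears a methyl group and a methylene arm that ends in the alkyne C3-C6. In the step C4-C9 breaks and C6-C9 forms. The product `C[C+:4]1C[C-:3]=[CH:6][CH2:9][NH:8]1` is a ring of six atoms, drawn with a positive formal charge on C4 and a negative one on C3.

Now the reasoning from the structures alone. The forecaster reasoned that the nitrogen lone pair on N8 would support the positive charge growing on C4. It thought that the methyl group would help as well. It expected the opening of the small ring to make the stretching of C4-C9 cheaper. The forecaster judged the alkyne a poor nucleophile, and it thought that the negative charge on C3 would find only weak support. A product with separated charges should therefore lie high above the reactant when no medium surrounds it. The forecaster concluded that the transition state would be late. It expected C4-C9 to be stretched a good way there, and it expected C6-C9 to be closing in at about the same distance. The barrier should be high, the forecaster argued.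

That is as far as the drawing carries. What follows comes from the optimised saddle point, where the reacting atoms form a ring of five atoms and the vibrational analysis has a single imaginary frequency of 722i cm-1.

Start with the new bond. The saddle point has a C6-C9 distance of 1.86 Å at the transition state, to be set beside a C6-C9 distance of 1.55 Å at the product end of the path. On this distance, the blind forecast of 2.05 Å for C6-C9 at the transition state is 0.19 Å longer than the calculated value.

Turn then to the bond of the small ring. The calculation starts from a C4-C9 distance of 1.48 Å at the reactant end of the path and arrives at a C4-C9 distance of 1.85 Å at the transition state. The forecast of 2.15 Å for C4-C9 is 0.30 Å longer than the calculated value.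

Lengths alone do not tell you how much of a bond is there, and bond orders help. A word on definitions: the bond orders are of Wiberg's kind, in the IAO basis and the charges are IAO charges, at B3LYP-D3(BJ)/def2-SVP. The analysis yields a bond order of 0.56 for C6-C9 at the transition state and a bond order of 0.41 for C4-C9. Counted as progress, C6-C9 has made 60% of its change in bond order, and C4-C9 has made 60% of its change in bond order. The two neighbouring bonds take part too, with a bond order of 1.19 for C4-N8 and a bond order of 2.09 for C3-C6. As for the course of the whole path, along the path the bonds change in one stage, and along the path C4-C9 and C6-C9 change together. The measure of this is a synchronicity of 0.99 at the transition state. Where does that place the saddle point between the two ends? The blind forecast that the transition state would be late holds: the saddle point is late.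

Last the energies, which you asked about at the start. One convention beforehand: unless something else is named, an energy here is an electronic energy at ωB97M-V/def2-TZVP on geometries from B3LYP-D3(BJ)/def2-SVP in the gas phase, and a barrier is counted from the minimum at the reactant end of the path. For the two ends of the path the computed result is a reaction energy in electronic energy between the minima at the two ends of the path at ωB97M-V/def2-TZVP//B3LYP-D3(BJ)/def2-SVP in the gas phase that comes to 20.1 kcal/mol. The climb to the saddle point comes out as a barrier in electronic energy above the minimum at the reactant end of the path at ωB97M-V/def2-TZVP//B3LYP-D3(BJ)/def2-SVP in the gas phase that comes to 83.7 kcal/mol. Concerning that height, the blind forecast of 40.0 kcal/mol for the barrier in electronic energy above the minimum at the reactant end of the path at ωB97M-V/def2-TZVP//B3LYP-D3(BJ)/def2-SVP in the gas phase lies 43.7 kcal/mol under the calculated value.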